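`C[C:8](=[CH2:1])/[CH:4]=[CH:5]/Cl.CNC(=O)[CH:9]=[CH2:7]`

Two carbon-carbon bonds have to be made here: C1-C9 forms and C5-C7 forms. Nothing is broken outright. In the diene `C[C:8](=[CH2:1])/[CH:4]=[CH:5]/Cl`, C1-C8 drops to a single bond and C4-C5 drops to a single bond, while C8-C4 between them rises to a double bond. In the acrylamide `CNC(=O)[CH:9]=[CH2:7]`, C9-C7 drops to a single bond. C1 is the methylene end next to the methyl-bearing C8, and C5 carries the chlorine. C9 carries the amide group, and C7 is the free methylene end of the alkene. The product `CNC(=O)[C@H:9]1[CH2:1][C:8](C)=[CH:4][C@@H:5](Cl)[CH2:7]1` is a cyclohexene with the amide group on C9 and the chlorine on C5.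

At the saddle point the reacting atoms form a ring of six atoms, the diene is s-cis and the approach is endo. This geometry, like those of the separate starting molecules and of the product, was optimised at B3LYP-D3(BJ)/def2-SVP in the gas phase. Every other level named below is a single point on these structures.

What I want to know as a user of such numbers is plain. How high is the barrier at the level that found the geometry? What does each of the other levels make of the same saddle point? And by how much does each of them stand apart from the geometry's own level?

A word on conventions before any number: energies are given in electronic energy at B3LYP-D3(BJ)/def2-SVP in the gas phase, unless something else is named, and a barrier is counted from the separated molecules. The optimisation itself yields a barrier of 10.6 kcal/mol in electronic energy above the separated molecules at B3LYP-D3(BJ)/def2-SVP in the gas phase. The next level in line returns a barrier of 22.0 kcal/mol in electronic energy above the separated molecules at B3LYP/6-31G(d)//B3LYP-D3(BJ)/def2-SVP in the gas phase. With the dispersion term included, the calculation has a barrier of 10.8 kcal/mol in electronic energy above the separated molecules at B3LYP-D3(BJ)/6-31G(d)//B3LYP-D3(BJ)/def2-SVP in the gas phase. Then comes a barrier of 15.3 kcal/mol in electronic energy above the separated molecules at M06-2X/6-311+G(d,p)//B3LYP-D3(BJ)/def2-SVP in the gas phase. The remaining level of the set assigns a barrier of 18.0 kcal/mol in electronic energy above the separated molecules at ωB97M-V/def2-TZVP//B3LYP-D3(BJ)/def2-SVP in the gas phase.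

Now the shifts, in the same order of levels. Set against B3LYP-D3(BJ)/def2-SVP, B3LYP/6-31G(d)//B3LYP-D3(BJ)/def2-SVP raises the barrier, counted from the separated molecules, by 11.5 kcal/mol, both in electronic energy in the gas phase. Set against B3LYP-D3(BJ)/def2-SVP, B3LYP-D3(BJ)/6-31G(d)//B3LYP-D3(BJ)/def2-SVP moves the barrier, counted from the separated molecules, by 0.2 kcal/mol, which counts as about the same, both in electronic energy in the gas phase. Set against B3LYP-D3(BJ)/def2-SVP, M06-2X/6-311+G(d,p)//B3LYP-D3(BJ)/def2-SVP raises the barrier, counted from the separated molecules, by 4.8 kcal/mol, both in electronic energy in the gas phase. Set against B3LYP-D3(BJ)/def2-SVP, ωB97M-V/def2-TZVP//B3LYP-D3(BJ)/def2-SVP raises the barrier, counted from the separated molecules, by 7.4 kcal/mol, both in electronic energy in the gas phase.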